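On seeing `O=C(C)Oc1c([C@]([O-:3])([NH2+:1]CCC)OCC(F)(F)F)cc(-n2cccc2)cc1.[O:6]=[c:10]1cccc[nH:9]1>>c1n(ccc1)-c1cc([C@]([NH:1]CCC)(OCC(F)(F)F)[OH:3])c(OC(C)=O)cc1.c1cc[c:10]([OH:6])[n:9]c1` the forecaster thought that the charge pair in the substrate should be very poorly stabilised.

As drawn, the step is a proton relay via 2-pyridone that turns a zwitterionic tetrahedral adduct into the neutral one.

What can be read off the drawing? In the substrate N1 carries the positive charge and O3 the negative one. In the pyridone H9 is bonded to N9, and O6 is double-bonded to C10. The bonds O3-H9 and H1-O6 form, while N1-H1 and N9-H9 break. In the products the former H9 is bonded to O3 and the former H1 to O6, N1 carries no charge, and N9 is a ring nitrogen with no hydrogen on it.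

How high should the barrier be? The forecaster reasoned that O3 should be strongly basic and that N1 should be acidic. It expected the neutralising of the two charges to release a lot of energy. It thought the trifluoroethoxy group and the aryl ring should temper the basicity of O3 somewhat. It also thought those groups should make the ammonium more acidic. The driving force was expected to stay large all the same. The forecaster pictured the pyridone bridging both charged sites in a cyclic arrangement. It expected little reorganisation to be needed. The forecaster concluded that little energy should be needed to reach the transition state.

What should the transition state look like around H1? The forecaster reasoned that the pyridone N-H should be a decent acid and that O3 should be the strongest base present. It expected H9 to go to O3 ahead of H1. It thought that this should build charge on O6 and that O6 should then pull H1 off N1. The forecaster judged that a strongly downhill step should keep the H1 transfer from being late. It expected N1-H1 to be stretched only moderately. It expected H1-O6 to be clearly longer than a finished hydroxyl bond and much shorter than an ordinary contact of that kind.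

Now to the calculation.

Behind both energies and geometries stands the neural network potential OrbMol v2. Values are gas-phase electronic energy, measured from the reactant-side minimum; in that minimum the molecules lie together as one complex.

What is the barrier? The step has a barrier that comes to 4.2 kcal/mol; the blind guess of 3.0 kcal/mol for the barrier ended up 1.2 kcal/mol too low. The reaction itself comes with a -3.4 kcal/mol reaction energy between the minima at either end, where the products lie together as one complex. At this level, and between these minima, the step is less downhill than the forecaster expected. The start is one located arrangement of the partners, in one conformer, which need not be the lowest.

What do the bonds to H9 look like? GFN2-xTB yielded the bond orders, of Wiberg's kind. The optimised structures have N9-H9 at 1.05 Å at the path's reactant end and N9-H9 at 1.34 Å at the transition state. Beside them stand O3-H9 at 1.15 Å in the transition structure and O3-H9 at 0.99 Å at the path's product end. The same two bonds carry N9-H9 with a bond order of 0.37 at the saddle and O3-H9 with a bond order of 0.50.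

How long is the bond from N1 to H1? This bond shows N1-H1 with a bond order of 0.68. Here the geometries give N1-H1 at 1.04 Å in the path's first minimum and N1-H1 at 1.11 Å in the transition state. The forecast of 1.17 Å for N1-H1 came out 0.06 Å too long.

What remains is the contact between H1 and O6. Around O6 the computed structure has H1-O6 with a bond order of 0.20 and O6-C10 with a bond order of 1.38. For the length of the new bond, the geometries give H1-O6 at 1.00 Å at the product end of the path and H1-O6 at 1.47 Å at the saddle. The forecast of 1.36 Å for H1-O6 ended up 0.11 Å too short. The potential mimics ωB97M-V with def2-TZVPD. A correction fitted to DFT on related steps lowered the energy of the saddle point by three tenths of a kcal/mol. Zero-point energy is not part of the electronic energies, and a hydrogen moves in this step.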